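`C[CH2:1][NH:4][CH2:3]C#N`

I start with the bonds. C1-H1 breaks. C3-H3 breaks. H1-H3 forms, and the two hydrogens go off as `[H][H]`. That is the whole list of bonds made and broken as drawn.

Now I place the atoms. The reactant is `C[CH2:1][NH:4][CH2:3]C#N`. C1 carries a methyl group and H1. C3 carries the cyano group and H3. N4 joins C1 to C3. So the two hydrogens that have to meet stand on the two carbons either side of one nitrogen.

I trace the ring at the saddle point. H1, C1, N4, C3, H3, and back to H1. The reacting atoms form a ring of five atoms there. I commit to that.

What stays once the hydrogens are gone? The drawing is `C[CH+:1][NH:4][CH:3]=C=[N-]`. C1 bears a formal positive charge. The nitrogen of the former cyano group bears a formal negative charge. C3 is drawn with a double bond to the former cyano carbon, which is drawn with a double bond to its nitrogen. Two charges in one molecule, and a small molecule beside it.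

Now I need energies, and a convention comes with them. For what comes next, energies are given in electronic energy at B3LYP-D3(BJ)/def2-SVP in the gas phase, unless something else is named, and a barrier is counted from the minimum at the reactant end of the path. The saddle point and the minima on both sides were optimised at that level, and every other level is a single point on those geometries.

How high is the climb at the geometry's own level? The calculation gives a barrier of 59.6 kcal/mol in electronic energy above the minimum at the reactant end of the path at B3LYP-D3(BJ)/def2-SVP in the gas phase. Where does the path end? The calculation gives a reaction energy of 44.3 kcal/mol in electronic energy between the minima at the two ends of the path at B3LYP-D3(BJ)/def2-SVP in the gas phase.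

How much does the number move when the level changes? I keep the functional and take the dispersion term away. The calculation then gives a barrier of 61.8 kcal/mol in electronic energy above the minimum at the reactant end of the path at B3LYP/def2-SVP//B3LYP-D3(BJ)/def2-SVP in the gas phase. For that term the calculation finds that at B3LYP-D3(BJ)/def2-SVP, in electronic energy, the D3(BJ) dispersion term lowers the barrier, counted from the minimum at the reactant end of the path, by 2.1 kcal/mol. The end of the path comes out as a reaction energy of 44.4 kcal/mol in electronic energy between the minima at the two ends of the path at B3LYP/def2-SVP//B3LYP-D3(BJ)/def2-SVP in the gas phase.

Next functional, next basis set. The calculation gives a barrier of 68.6 kcal/mol in electronic energy above the minimum at the reactant end of the path at M06-2X/def2-TZVP//B3LYP-D3(BJ)/def2-SVP in the gas phase. For the shift, the calculation finds that going from B3LYP-D3(BJ)/def2-SVP to M06-2X/def2-TZVP//B3LYP-D3(BJ)/def2-SVP, in electronic energy in the gas phase, raises the barrier, counted from the minimum at the reactant end of the path, by 8.9 kcal/mol. With it comes a reaction energy of 49.8 kcal/mol in electronic energy between the minima at the two ends of the path at M06-2X/def2-TZVP//B3LYP-D3(BJ)/def2-SVP in the gas phase.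

One functional remains, in the same basis set. The calculation gives a barrier of 68.5 kcal/mol in electronic energy above the minimum at the reactant end of the path at ωB97M-V/def2-TZVP//B3LYP-D3(BJ)/def2-SVP in the gas phase. With it comes a reaction energy of 52.6 kcal/mol in electronic energy between the minima at the two ends of the path at ωB97M-V/def2-TZVP//B3LYP-D3(BJ)/def2-SVP in the gas phase. For the shift, the calculation finds that going from B3LYP-D3(BJ)/def2-SVP to ωB97M-V/def2-TZVP//B3LYP-D3(BJ)/def2-SVP, in electronic energy in the gas phase, raises the barrier, counted from the minimum at the reactant end of the path, by 8.8 kcal/mol.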